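`CC(=O)[CH:3]=[N+:6]=[N-:5].COC(=O)C[C:8]#[C:1]C>>COC(=O)C[C:8]1=[C:1](C)[N:5]=[N:6][C@@H:3]1C(C)=O`

`CC(=O)[CH:3]=[N+:6]=[N-:5].C[C:1]#[C:8]Cc1ccccc1>>CC(=O)[C@@H:3]1[N:6]=[N:5][C:1](C)=[C:8]1Cc1ccccc1`

The two reactions shown share their class: either one, taken from left to right as drawn, is a 1,3-dipolar cycloaddition of a diazo compound to an alkyne.

A single group separates the two reactions: the (methoxycarbonyl)methyl member has a (methoxycarbonyl)methyl group where the benzyl member has a benzyl group. On the left-hand side of each reaction stand two molecules. Shared by both members is the diazo compound `CC(=O)[CH:3]=[N+:6]=[N-:5]`, whose chain runs from C3, which bears an acetyl group, through N6 to N5, with a positive formal charge on N6 and a negative one on N5. The other molecule is an alkyne with its triple bond between C1 and C8; C1 carries a methyl group and C8 carries the varied group. On the right-hand side of each reaction stands one molecule, a five-membered ring of C3, N6, N5, C1 and C8, free of formal charges. Two bonds are new there: C3-C8 forms, joining the carbon of the diazo compound to one alkyne carbon, and N5-C1 forms, joining the end nitrogen to the other. No bond between the labelled atoms is gone entirely. C3-N6 drops to a single bond, and C8-C1, a triple bond on the left-hand side, is a double bond on the right-hand side. The varied group stands directly on C8, an atom whose bonds change: on an alkyne carbon on the left-hand side, and on a ring carbon bonded to C3 and C1 on the right-hand side.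

Only the level changes; the reaction energies stay electronic and in the gas phase; which member has the lower, that is the more negative, reaction energy is said only for differences above 1.0 kcal/mol; a reaction energy is, for both members, the difference between the separate, relaxed molecules of the two sides, left-hand side subtracted from right-hand side; the four numbers rest on the structures optimised at B3LYP-D3(BJ)/def2-SVP.

Taken at B3LYP/def2-SVP, the reaction energy is -42.5 kcal/mol in the (methoxycarbonyl)methyl member's case and -39.9 kcal/mol in the benzyl member's; the (methoxycarbonyl)methyl member's reaction energy is the lower of the two, by 2.6 kcal/mol.

The (methoxycarbonyl)methyl member has a reaction energy of -50.9 kcal/mol at B3LYP-D3(BJ)/def2-SVP, the benzyl member one of -49.3 kcal/mol: the (methoxycarbonyl)methyl member is lower in reaction energy by 1.6 kcal/mol.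

The benzyl member's reaction energy less the (methoxycarbonyl)methyl member's equals the energy of an exchange on paper, in which the benzyl member's reaction runs forwards and the (methoxycarbonyl)methyl member's backwards.

The step from B3LYP/def2-SVP to B3LYP-D3(BJ)/def2-SVP changes the reaction energy of the (methoxycarbonyl)methyl member by -8.4 kcal/mol and that of the benzyl member by -9.4 kcal/mol; the difference between the two changes by 1.0 kcal/mol, from +2.6 kcal/mol to +1.6 kcal/mol.

The count for this class covers 566 pairs built from 491 reactions: the median shift of a reaction energy is 6.8 kcal/mol in size, the median change of a difference 0.8 kcal/mol; eight in ten differences change by 1.6 kcal/mol or less; of 415 pairs with a lower member at B3LYP/def2-SVP, that member is still the lower at B3LYP-D3(BJ)/def2-SVP in 372, the other one in 7, and the call is too close in 36; this pair was itself counted for the class.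

If a further pair from the class is to be judged, the difference at B3LYP-D3(BJ)/def2-SVP can be put equal to the one at B3LYP/def2-SVP, a rule that is off by 1.6 kcal/mol or less eight times out of ten; of the 415 ranked pairs the ranking survives in 372; a difference changes by 0.8 kcal/mol in the median, a reaction energy on its own shifts by 6.8 kcal/mol: at least twice as much; agreement between the two settings is counted; the accuracy of either level is a separate matter.

This pair's own difference changes by 1.0 kcal/mol between the two settings, within the rule's 1.6 kcal/mol; the ranking is the same both times: the (methoxycarbonyl)methyl member lies lower at B3LYP/def2-SVP and at B3LYP-D3(BJ)/def2-SVP.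

How often such an estimate holds was counted on some computed cases of the class; for further cases it may hold less often.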